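What happens in `Fc1ccccc1[C:6]#[N+:1][S-:3].c1coc([C:9]#[CH:8])c1>>Fc1ccccc1-[c:6]1[n:1][s:3][c:9](-c2ccco2)[cH:8]1`, how high is the barrier, and what does the transition state look like?

Seeing these structures, the forecaster thought of a very reactive dipole with a large, soft sulfur end. Let us check that picture against the drawing, and take structures before numbers. On the left, C6 carries the fluorophenyl ring and is triply bonded to N1. N1 bears the positive formal charge and is bonded to S3, which bears the negative one. On the right, C8 is the terminal carbon of the alkyne, with its hydrogen, and C9 carries the furan ring. Two bonds form, C6-C8 and S3-C9. The product holds a new five-membered ring with sulfur and nitrogen as neighbours.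

From such a dipole the forecaster expected high reactivity toward an alkyne. The fluorophenyl group on C6 should offer mild conjugative stabilization of the dipole, and that should nudge the barrier up a little. The forecaster reasoned that the furan ring would polarize the alkyne and leave C8 as the nucleophilic end. C6 should then be the electrophilic end that attacks it. The forecaster pictured C6-C8 as the shorter contact at the saddle point because two small atoms would be meeting there. It expected S3-C9 to stay much longer because a large sulfur atom would be involved and the final bond would be longer. Because the step should be strongly downhill and the bonds should still be long, the forecaster concluded that the transition state would be early.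

Keep those expectations in mind, and now let us turn to the calculation.

The step drawn here, read from left to right, is a 1,3-dipolar cycloaddition of a nitrile sulfide to an alkyne.

To fix the names, partner A is `Fc1ccccc1[C:6]#[N+:1][S-:3]`, which bears N1, S3 and C6, and partner B is `[CH:8]#[C:9]c1ccco1`, which bears C8 and C9. The path has a single stage, and its saddle point carries a single imaginary frequency of 336i cm-1.

On the energies, what follows is electronic energy at ωB97M-V/def2-TZVP on geometries from B3LYP-D3(BJ)/def2-SVP in the gas phase wherever nothing else is named, with each barrier counted from the separated molecules. Starting with the frontier orbitals of the two partners, the gap from the HOMO of partner A to the LUMO of partner B at B3LYP-D3(BJ)/def2-SVP, 5.0 eV, is larger than the gap from the HOMO of partner B to the LUMO of partner A at B3LYP-D3(BJ)/def2-SVP, 4.1 eV.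

What does it cost to reach the shape of the saddle point? Here the electronic distortion energy of partner A at B3LYP-D3(BJ)/def2-SVP in the gas phase, 11.4 kcal/mol, is larger than that of partner B, 7.3 kcal/mol. Against that stands an electronic interaction energy of -12.5 kcal/mol between the two distorted partners at the transition state at B3LYP-D3(BJ)/def2-SVP in the gas phase.

How high is the climb, then? With the smaller basis set comes a barrier of 6.3 kcal/mol in electronic energy above the separated molecules at B3LYP-D3(BJ)/def2-SVP in the gas phase. The main figure is a barrier of 10.3 kcal/mol in electronic energy above the separated molecules at ωB97M-V/def2-TZVP//B3LYP-D3(BJ)/def2-SVP in the gas phase. The blind forecast of 10.5 kcal/mol for the barrier in electronic energy above the separated molecules at ωB97M-V/def2-TZVP//B3LYP-D3(BJ)/def2-SVP in the gas phase was 0.2 kcal/mol too high, which counts as a hit.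

Over the whole step, the calculation finds a -89.2 kcal/mol reaction energy in electronic energy between the separate, relaxed molecules of the two sides at ωB97M-V/def2-TZVP//B3LYP-D3(BJ)/def2-SVP in the gas phase.

And how far apart are the reacting atoms at the saddle point? The optimised structure has C6-C8 measuring 2.32 Å at the transition state. The forecast of 2.20 Å for C6-C8 was 0.12 Å too short, which counts as a hit. That contact ends up as C6-C8 measuring 1.43 Å at the product end of the path.

On the sulfur side, the structure has S3-C9 measuring 2.77 Å at the transition state. The forecast of 2.55 Å for S3-C9 was 0.22 Å too short. This contact ends up as S3-C9 measuring 1.74 Å at the product end of the path.

How far have the bonds come? For that question, bond orders are Wiberg bond orders in the IAO basis and charges are IAO charges, at B3LYP-D3(BJ)/def2-SVP. The bond order of C6-C8 at the transition state, 0.22, and that of S3-C9, 0.19, are about the same. The two multiple bonds show a bond order of 2.15 for C6-N1 at the transition state and a bond order of 2.54 for C8-C9. C6-C8 makes up 77% of the stretching of the two forming bonds in the imaginary mode, and S3-C9 makes up 23% of the stretching of the two forming bonds in the imaginary mode. The two forming bonds have made 17% of their change in bond order on average at the transition state, and the calculation adds a synchronicity of 0.97 at the transition state. At the transition state, C6-C8 and S3-C9 are about equally far along.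

On where the saddle point lies along the path, the blind forecast that the transition state would be early holds: the saddle point is early.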